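Looking at `Cc1cccc([C:7]#[N+:1][S-:2])c1.CO[C:8]#[CH:9]>>CO[c:8]1[c:7](-c2cccc(C)c2)[n:1][s:2][cH:9]1`, which bonds have to be made and broken, and what does each reacting atom carry?

The step drawn here, read from left to right, is a 1,3-dipolar cycloaddition of a nitrile sulfide to an alkyne.

Take the bonds to be made: C7-C8 and S2-C9, each between an atom of one molecule and an atom of the other. No bond breaks outright. Two bonds stay in place with a change of drawn order: C7-N1 is a triple bond on the left and a ring bond on the right, and C8-C9 is likewise a triple bond on the left and a ring bond on the right.

Now the two molecules. The nitrile sulfide `Cc1cccc([C:7]#[N+:1][S-:2])c1` is a chain of three heavy atoms, C7, N1 and S2, with a formal plus charge on N1 and a formal minus charge on S2. N1 is the middle atom, and the two ends, C7 and S2, are the atoms that take up the new bonds. C7 carries a benzene ring, and that ring has a methyl group meta to the carbon joined to C7. S2 carries nothing beyond N1. The alkyne `[CH:9]#[C:8]OC` is methoxyethyne: C8 carries the methoxy oxygen, and C9 is the terminal carbon with its one hydrogen. The bond from C7 to the benzene ring and the bond from C8 to the methoxy oxygen stay as they are.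

The product `CO[c:8]1[cH:9][s:2][n:1][c:7]1-c1cccc(C)c1` holds a new five-membered ring, an isothiazole, and no formal charges: C7, bearing the methylphenyl group, is bonded to C8, bearing the methoxy group, and S2 is bonded to C9, which keeps its hydrogen.

Counted from the separated molecules: electronic energies, gas phase, geometries from B3LYP-D3(BJ)/def2-SVP throughout. 8.5 kcal/mol at B3LYP-D3(BJ)/def2-SVP, 12.7 kcal/mol at ωB97M-V/def2-TZVP: this step's barrier moves by +4.2 kcal/mol between the two. Its class, 298 steps computed alike, has a median of +3.9 kcal/mol for that change, with eight of ten from +3.2 kcal/mol to +5.3 kcal/mol: this step lies inside that span. The barrier at B3LYP-D3(BJ)/def2-SVP with the class's median added came within 1.4 kcal/mol of the barrier at ωB97M-V/def2-TZVP in eight of ten or more of these steps: allow for as much on a next step of the class. Tried on this step: 12.4 kcal/mol expected, 12.7 kcal/mol found at ωB97M-V/def2-TZVP: off by 0.3 kcal/mol, inside the allowance.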